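I start with what is drawn. The hydrogen member is `[CH2:8]=[CH:4][CH:1]=[CH2:7].c1coc(C[CH:5]=[O:6])c1>>c1coc(C[C@@H:5]2[CH2:8][CH:4]=[CH:1][CH2:7][O:6]2)c1`. The chloro member is `Cl/[CH:8]=[CH:4]/[CH:1]=[CH2:7].c1coc(C[CH:5]=[O:6])c1>>Cl[C@H:8]1[CH:4]=[CH:1][CH2:7][O:6][C@H:5]1Cc1ccco1`. C5 is the aldehyde carbon, and it carries the furylmethyl arm. O6 is its oxygen. C7 is a bare methylene end of the diene in both members. C8 is the other end, and it holds the one difference: a hydrogen in one member, a chlorine in the other. So the change sits directly on an atom that gains a bond. C8-C5 forms. C7-O6 forms. C5-O6 drops to a single bond. C8-C4 and C1-C7 drop to single bonds. C4-C1 rises to a double bond.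

What does the chlorine do? The forecaster reasoned that the chlorine would get in the way of the furylmethyl arm at the forming C8-C5 bond. It reasoned that chlorine would lower the highest occupied orbital of the diene. It argued that the diene should then be a poorer nucleophile toward C5. It thought any donor effect of chlorine would favour the opposite end bonding to C5. It concluded that the hydrogen member should have the lower barrier. It guessed a figure for the gap as well.

Now the energies. The level is ωB97M-V/def2-TZVP//B3LYP-D3(BJ)/def2-SVP in the gas phase, the energies are given in electronic energy and a barrier is counted from the separated molecules, unless something else is named. The blind forecast that the hydrogen member would have the lower barrier holds: the barrier in electronic energy above the separated molecules at ωB97M-V/def2-TZVP//B3LYP-D3(BJ)/def2-SVP in the gas phase for the hydrogen member, 23.2 kcal/mol, is lower than that for the chloro member, 24.3 kcal/mol. On the size of the gap, the blind forecast of 1.5 kcal/mol for the gap by which the hydrogen member would lie below the other, both barriers taken in electronic energy above the separated molecules at ωB97M-V/def2-TZVP//B3LYP-D3(BJ)/def2-SVP in the gas phase, came out 0.4 kcal/mol too large, which counts as a hit. Going from hydrogen to chloro at C8, the barrier in electronic energy above the separated molecules at ωB97M-V/def2-TZVP//B3LYP-D3(BJ)/def2-SVP in the gas phase of the chloro member lies 1.1 kcal/mol above that of the hydrogen member. I put a second pair of barriers beside these. The barrier in electronic energy above the separated molecules at B3LYP-D3(BJ)/def2-SVP in the gas phase for the hydrogen member, 18.3 kcal/mol, and that for the chloro member, 18.8 kcal/mol, are about the same.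

I check the far end of the path next. The reaction energy in electronic energy between the separate, relaxed molecules of the two sides at ωB97M-V/def2-TZVP//B3LYP-D3(BJ)/def2-SVP in the gas phase for the hydrogen member, -29.4 kcal/mol, and that for the chloro member, -30.2 kcal/mol, are about the same.

Now the saddle points. The chlorine stands on C8, so I look at C8-C5 now. The hydrogen member shows C8-C5 at 2.03 Å and C7-O6 at 2.04 Å at the transition state of the hydrogen member. The chloro member shows C8-C5 at 2.06 Å and C7-O6 at 1.98 Å at the transition state of the chloro member. I need one definition here. By bond order is meant the Wiberg bond order in the IAO basis, at B3LYP-D3(BJ)/def2-SVP. The two members are about the same in the C8-C5 distance, the share of its change in bond order that C8-C5 has made and the share of its change in bond order that C7-O6 has made, all at the transition state. I place both on the path. The transition state is central in both members.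

That leaves the other forming bond, C7-O6. C7-O6 at the transition state of the chloro member, 1.98 Å, is shorter than that bond at the transition state of the hydrogen member, 2.04 Å.

And which C7-O6 distance goes with the lower barrier in this pair?

In this pair the lower barrier in electronic energy above the separated molecules at ωB97M-V/def2-TZVP//B3LYP-D3(BJ)/def2-SVP in the gas phase goes with the longer C7-O6 distance at the transition state.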